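Which bonds have to be made and which broken, atom by atom, in `[CH:7]#[N+:6][CH2-:8].C[C:5](C)=[CH:2]C#N>>C[C:5]1(C)[CH2:8][N:6]=[CH:7][C@@H:2]1C#N`?

The step drawn here, read from left to right, is a 1,3-dipolar cycloaddition of a nitrile ylide to an alkene.

Two bonds form, C7-C2 and C8-C5, and none breaks. Each new bond links one end of the ylide to one end of the alkene. C7-C2 joins the ylide carbon that carries one hydrogen to the alkene carbon that carries the cyano group. C8-C5 joins the ylide carbon that carries two hydrogens to the alkene carbon that carries the two methyl groups. C2-C5, a double bond in the alkene, drops to a single bond. N6-C8 is drawn as a single bond on both sides of the arrow.

What does the ylide `[CH:7]#[N+:6][CH2-:8]` bring to the step? It is a chain of three heavy atoms, C7, N6 and C8, with N6 in the middle. N6 carries the formal positive charge and C8 the formal negative charge. C7 is tied to N6 by a triple bond and bears one hydrogen. C8 bears two hydrogens. N6 bears nothing beyond its two carbons. Both ends of the ylide therefore carry hydrogen alone.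

What does the alkene `C[C:5](C)=[CH:2]C#N` bring? Its two double-bonded carbons are C5 and C2, and they are substituted differently as drawn. C5 bears two methyl groups and no hydrogen. C2 bears one hydrogen and the cyano group, which is attached directly to it. The methyl groups and the cyano group take no new bond of their own, and they stand unchanged in the product.

What comes out at the other end? The product `C[C:5]1(C)[CH2:8][N:6]=[CH:7][C@@H:2]1C#N` holds a ring of five atoms, which run C5, C8, N6, C7, C2 and back to C5. The formal charges of the ylide are gone, as the product is drawn neutral. N6 and C7 are joined by a double bond inside the ring. C5 keeps both methyl groups and now has C8 and C2 as its ring neighbours. C2 keeps its hydrogen and its cyano group, has C7 and C5 as its ring neighbours, and is drawn with a defined configuration.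

Energies are electronic, at B3LYP-D3(BJ)/def2-SVP in the gas phase, counted from the complex of the two partners; how far a bond has come means the share made of its change in Wiberg bond order between the path's two ends.

12.9 kcal/mol up to the saddle point, -54.5 kcal/mol from end to end of the path.

The saddle point in numbers: C7-C2 2.46 Å (bond order 0.21) and C8-C5 2.36 Å (bond order 0.28).

The 166 steps of its class, computed alike, have a median of 23% for how far the two forming bonds have come at the saddle point, and eight of ten lie between 17% and 27%; here it is 26% on the mean: this step lies at the upper edge of that span, within a point of its end.

Halved at the median of their reaction energies, -61.9 kcal/mol, these steps show a median of 22% at the saddle points of the more downhill half and of 24% in the other half: in this class the bonds have come less far at the saddle points of the more downhill steps; this step is of the less downhill half.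

Three classes, computed alike and ordered by their median reaction energies, each with that median and, behind it, the median of how far the bonds have come at its saddle points: this step's own class, 166 steps: -61.9 kcal/mol, 23%; 2,117 steps of the kind a Claisen-type [3,3]-sigmatropic rearrangement of an allyl vinyl or allyl aryl ether, sulfide or amine: -16.3 kcal/mol, 44%; 509 steps of the kind a Cope rearrangement: -2.0 kcal/mol, 49%.

Within 6 points of the median of this step's class: there lie eight of ten or more of its steps, and so much a next step of the class has to allow for; less far the more downhill that next step is. For steps of this kind the more reliable ωB97M-V/def2-TZVP puts the reaction energy about 8 kcal/mol lower than B3LYP-D3(BJ)/def2-SVP does, which would make it about -62 kcal/mol for this step. At ωB97M-V/def2-TZVP the median reaction energy for this step's class would be about -70 kcal/mol in place of -61.9 kcal/mol.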